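Student: When someone quotes the barrier of this step, which number do they mean?

Tutor: Let us begin with the drawing, `F[B:2](F)[CH2:3]/[CH:8]=[CH:4]/C1CC1>>F[B:2](F)[C@H:4](C1CC1)[CH:8]=[CH2:3]`. B2 carries two fluorines and sits on the methylene carbon C3. C3 is joined to C8, and C8 is double-bonded to C4, the carbon that bears the cyclopropyl group. As drawn, from left to right, this step is a 1,3-borotropic shift of an allylboron compound. The B2-C4 bond forms and B2-C3 breaks. C3-C8 rises to a double bond, and C8-C4 drops to a single bond. How high is the saddle point between these two structures? And does that height stay one number when we change the kind of energy or the place where the count begins?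

Let us fix the ground first: the level is ωB97M-V/def2-TZVP//B3LYP-D3(BJ)/def2-SVP in the gas phase, the energies are given in electronic energy and a barrier is counted from the reactant at its lowest located minimum, unless something else is named. The calculation gives the step a barrier that comes to 32.5 kcal/mol in electronic energy above the reactant at its lowest located minimum at ωB97M-V/def2-TZVP//B3LYP-D3(BJ)/def2-SVP in the gas phase. Keep that figure in mind as we walk through the other kinds of energy.

With zero-point energy included, the step carries a barrier that comes to 31.7 kcal/mol in electronic energy with zero-point energy above the reactant at its lowest located minimum at ωB97M-V/def2-TZVP//B3LYP-D3(BJ)/def2-SVP in the gas phase. Enthalpy comes next, and the computed step has a barrier that comes to 31.1 kcal/mol in enthalpy above the reactant at its lowest located minimum at ωB97M-V/def2-TZVP//B3LYP-D3(BJ)/def2-SVP in the gas phase. Next comes the quantity that enters the rate constant of a step: the thermodynamic cost of carrying the molecules up to the saddle point. The harmonic treatment brings a barrier that comes to 34.1 kcal/mol in free energy (harmonic, 1 atm) above the reactant at its lowest located minimum at ωB97M-V/def2-TZVP//B3LYP-D3(BJ)/def2-SVP in the gas phase. A change of standard state brings a barrier that comes to 34.1 kcal/mol in free energy (harmonic, 1 M) above the reactant at its lowest located minimum at ωB97M-V/def2-TZVP//B3LYP-D3(BJ)/def2-SVP in the gas phase. A separate treatment of the low modes leads to a barrier that comes to 33.1 kcal/mol in free energy (low modes after Grimme, 1 atm) above the reactant at its lowest located minimum at ωB97M-V/def2-TZVP//B3LYP-D3(BJ)/def2-SVP in the gas phase. With that treatment and the second standard state, the step has a barrier that comes to 33.1 kcal/mol in free energy (low modes after Grimme, 1 M) above the reactant at its lowest located minimum at ωB97M-V/def2-TZVP//B3LYP-D3(BJ)/def2-SVP in the gas phase. How far does this treatment stand from the bare electronic energy at the level of the geometry? The barrier, counted from the reactant at its lowest located minimum, moves by 0.6 kcal/mol when free energy (low modes after Grimme, 1 M) takes the place of electronic energy at B3LYP-D3(BJ)/def2-SVP in the gas phase: the two values count as about the same.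

Now, where does the count start? Each barrier so far begins at the reactant in its lowest minimum. The path has a starting point of its own, and from there the step shows a barrier that comes to 32.4 kcal/mol in electronic energy above the minimum at the reactant end of the path at ωB97M-V/def2-TZVP//B3LYP-D3(BJ)/def2-SVP in the gas phase.

Last, where does the step lead? The step shows a 4.4 kcal/mol reaction energy in electronic energy between the minima at the two ends of the path at B3LYP-D3(BJ)/def2-SVP in the gas phase. The path ends with a 3.8 kcal/mol reaction energy in electronic energy between the minima at the two ends of the path at ωB97M-V/def2-TZVP//B3LYP-D3(BJ)/def2-SVP in the gas phase.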